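How do I read this step from its structures, and how far do I correct its reaction energy?

Start with the drawing, `CCC(=O)/[C:6](=[CH:10]/[N-:1][N+:3]#[C:9]C)[CH3:7]>>CCC(=O)[C:6](/[CH:10]=[N:1]\[N:3]=[CH:9]\C)=[CH2:7]`, and look at what sits at the reacting atoms. C7 is a methyl carbon on C6, which also carries the propanoyl group. C9, the carbon that receives the hydrogen, bears a methyl group of its own.

As drawn, from left to right, this step is a [1,6] shift of hydrogen from a methyl group, cis to the dipole on the far carbon of the vinyl group, to the nitrile carbon of an N-vinyl nitrile imine, giving an azine.

This shift is one of two rival steps of this nitrile imine, and this calculation does not show it to beat the other, ring closure to a 4H-pyrazole.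

One molecule stands on each side of the arrow, and both have the same atoms. The molecule on the left has a formal minus charge on N1 and a formal plus charge on N3, and N3-C9 is drawn as a triple bond. The molecule on the right carries no formal charge. The atoms C7, C6, C10, N1, N3 and C9 make up an open chain of six, with H7 on one end on the left and on the other end on the right. H7-C7 breaks and H7-C9 forms. C7 becomes a methylene end, as C7-C6 rises to a double bond. C6-C10 drops to a single bond, and C10-N1 rises to a double bond. N3-C9 is drawn as a double bond on the right, and C9 now bears the former H7 beside its methyl group.

In this class one molecule becomes another; for both reaction energies the reactant side's energy is taken off the product side's: a difference between the reactant and the product, each at its lowest located minimum; a single level serves throughout, B3LYP-D3(BJ)/def2-SVP in the gas phase, for geometries and harmonic frequencies too; the free energies refer to 298.15 K and to ideal gases at 1 atm each; by the entropy term is meant minus the temperature times the step's change of entropy: plus where entropy falls, minus where it rises.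

The electronic reaction energy of this step, -15.2 kcal/mol, becomes -13.5 kcal/mol in free energy: the correction amounts to +1.7 kcal/mol.

The entropy term, taken alone, is +2.0 kcal/mol: the number of molecules does not change, so translation stays and most of rotation too; the rest of the correction, -0.3 kcal/mol, is zero-point energy and thermal enthalpy.

Across all classes, over 17,607 computed steps in which one molecule becomes another (none larger than 26 non-hydrogen atoms), the correction has a median of +0.1 kcal/mol, and four in five lie between -1.6 kcal/mol and +3.1 kcal/mol; so the rule by the count of molecules reads, for a step of no known class: its electronic reaction energy unchanged, with 3.0 kcal/mol as the margin.

The 99 steps counted for this class have their median correction at +1.4 kcal/mol, and four in five of the corrections lie between +0.6 kcal/mol and +2.5 kcal/mol; this step lies inside that range.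

The class's rule gives a further step's reaction energy in free energy as its electronic reaction energy plus 1.4 kcal/mol, and its margin is 1.1 kcal/mol, and at least four in five of the counted corrections lie that near the median; a margin here is on the correction alone, not on the reaction energy's own accuracy; this class's margin exceeds half of its median correction (1.1 kcal/mol against 1.4 kcal/mol): four in five counted steps are corrected the same way, by anything from +0.6 kcal/mol to +2.5 kcal/mol, so the class's rule gives the sign rather than the amount.

This step by the count of molecules: -15.2 kcal/mol unchanged, against -13.5 kcal/mol from the calculation, a gap of 1.7 kcal/mol, inside the count's margin of 3.0 kcal/mol.

The class's rule on this step: -15.2 kcal/mol plus 1.4 kcal/mol gives -13.8 kcal/mol, which lies 0.3 kcal/mol from the computed -13.5 kcal/mol, inside the class's margin of 1.1 kcal/mol; on this step the class's rule is the closer of the two.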